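Let us start with what we can read off `C1CCC(/[CH:1]=[CH:7]/[CH2:3][O:5][C:4]#[N:9])C1` on the board. C1 carries a cyclopentyl ring and is joined by a double bond to C7. C7 is joined to the methylene carbon C3, and C3 bears the oxygen O5 of a cyanate group, in which O5 is bonded to C4 and C4 is triply bonded to N9. In the product `C1CCC([C@@H:1]([N:9]=[C:4]=[O:5])[CH:7]=[CH2:3])C1` the nitrogen sits on C1, next to the cyclopentyl ring, and C3 has become the end of a vinyl group. So N9-C1 forms and O5-C3 breaks. C7-C1 drops to a single bond and C4-N9 to a double bond, while C3-C7 and O5-C4 rise to double bonds. At the transition state the reacting atoms form a ring of six atoms.

What would we say before any number is on the board? The forecaster reasoned that six electrons move around this ring in one pericyclic shift. It reasoned that no charge and no radical character would have to build up, so the climb should cost less than a route that breaks the carbon-oxygen bond on its own. The forecaster judged that the effects of the cyclopentyl group on C1 should roughly cancel. For the energy of the reaction, the forecaster expected a penalty from trading an internal alkene for a terminal one. It thought that the gain from turning a cyanate into an isocyanate would outweigh this penalty, so the step should release energy.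

Now we need a convention for our energies: the level is ωB97M-V/def2-TZVP//B3LYP-D3(BJ)/def2-SVP in the gas phase and the energies are given in electronic energy, unless something else is named; a barrier is counted from the reactant at its lowest located minimum. With that fixed, we write under the saddle point a barrier in electronic energy above the reactant at its lowest located minimum at ωB97M-V/def2-TZVP//B3LYP-D3(BJ)/def2-SVP in the gas phase that comes to 17.2 kcal/mol. The blind forecast of 22.0 kcal/mol for the barrier in electronic energy above the reactant at its lowest located minimum at ωB97M-V/def2-TZVP//B3LYP-D3(BJ)/def2-SVP in the gas phase was 4.8 kcal/mol too high. Across the arrow we write a -26.4 kcal/mol reaction energy in electronic energy between the separate, relaxed molecules of the two sides at ωB97M-V/def2-TZVP//B3LYP-D3(BJ)/def2-SVP in the gas phase. On that reaction energy, the blind forecast of -20.0 kcal/mol for the reaction energy in electronic energy between the separate, relaxed molecules of the two sides at ωB97M-V/def2-TZVP//B3LYP-D3(BJ)/def2-SVP in the gas phase was 6.4 kcal/mol too high.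

The same saddle point carries other numbers once we change the level on fixed geometries: on the geometries optimised at B3LYP-D3(BJ)/def2-SVP, the saddle point's and those of the minima on both sides, the barrier in electronic energy above the reactant at its lowest located minimum in the gas phase comes to 13.2 kcal/mol at B3LYP-D3(BJ)/def2-SVP, 12.6 kcal/mol at B3LYP/6-31G(d), 16.7 kcal/mol at ωB97X-D/6-311+G(d,p), 19.6 kcal/mol at ωB97X-D/def2-SVP and 17.2 kcal/mol at ωB97M-V/def2-TZVP. We take the shifts one at a time. Set against B3LYP-D3(BJ)/def2-SVP, B3LYP/6-31G(d)//B3LYP-D3(BJ)/def2-SVP moves the barrier, counted from the reactant at its lowest located minimum, by 0.6 kcal/mol, which counts as about the same, both in electronic energy in the gas phase. Set against B3LYP-D3(BJ)/def2-SVP, ωB97X-D/6-311+G(d,p)//B3LYP-D3(BJ)/def2-SVP raises the barrier, counted from the reactant at its lowest located minimum, by 3.5 kcal/mol, both in electronic energy in the gas phase. Set against B3LYP-D3(BJ)/def2-SVP, ωB97X-D/def2-SVP//B3LYP-D3(BJ)/def2-SVP raises the barrier, counted from the reactant at its lowest located minimum, by 6.5 kcal/mol, both in electronic energy in the gas phase.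

What remains on our board is the surroundings of the molecule, and we go through them one by one. Going from the gas phase to a conductor-like polarizable continuum model of toluene at B3LYP-D3(BJ)/def2-SVP, in electronic energy, moves the barrier, counted from the reactant at its lowest located minimum, by 0.9 kcal/mol, which counts as about the same. Going from the gas phase to the SMD (solvation model based on density) continuum model of toluene at B3LYP-D3(BJ)/def2-SVP, in electronic energy, lowers the barrier, counted from the reactant at its lowest located minimum, by 1.2 kcal/mol. Going from the gas phase to a conductor-like polarizable continuum model of acetonitrile at B3LYP-D3(BJ)/def2-SVP, in electronic energy, lowers the barrier, counted from the reactant at its lowest located minimum, by 1.7 kcal/mol. Going from the gas phase to the SMD (solvation model based on density) continuum model of acetonitrile at B3LYP-D3(BJ)/def2-SVP, in electronic energy, lowers the barrier, counted from the reactant at its lowest located minimum, by 2.1 kcal/mol.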